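The question is this: reading the step `O=[S:5]1(=O)[CH2:1][C:9](c2ccccn2)=[C:4](C(F)(F)F)[CH2:3]1>>O=[S:5]=O.FC(F)(F)[C:4]([C:9](c1ccccn1)=[CH2:1])=[CH2:3]` from left to right, what is each molecule on the two sides, what sits at the reacting atoms, and which bonds between labelled atoms are new or gone?

S5 carries two oxygens, each by a double bond, and is bonded to two methylene carbons, C1 and C3, each with two hydrogens. Next to C1 stands C9, which bears a pyridyl group attached through the ring carbon beside the pyridine nitrogen. Next to C3 stands C4, which bears a trifluoromethyl group, and C9 and C4 are joined by a double bond. The step drawn here, read from left to right, is a cheletropic loss of sulfur dioxide from a 3-sulfolene to a diene.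

The reactant `O=[S:5]1(=O)[CH2:1][C:9](c2ccccn2)=[C:4](C(F)(F)F)[CH2:3]1` is a single molecule, a five-membered ring of one sulfur and four carbons with the six-membered pyridine ring as a substituent. The right side holds two separate molecules. One is sulfur dioxide, `O=[S:5]=O`, made up of S5 and its two oxygens. The other is the diene `[CH2:1]=[C:9]([C:4](=[CH2:3])C(F)(F)F)c1ccccn1`, an open chain of four carbons running C1, C9, C4, C3, with a methylene end at C1 and another at C3.

C1-S5 breaks and C3-S5 breaks. No pair of atoms on the right is newly joined by a bond between atoms unbonded on the left. C1-C9 rises to a double bond, C4-C3 rises to a double bond, and C9-C4 drops to a single bond.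

By reaction energy is meant the difference between the separate, relaxed molecules of the two sides; one set of geometries, optimised at B3LYP-D3(BJ)/def2-SVP, serves both levels; the comparison is of electronic energies in the gas phase. From M06-2X/def2-TZVP to ωB97M-V/def2-TZVP this step's reaction energy goes from 17.2 kcal/mol to 17.8 kcal/mol: a shift of +0.6 kcal/mol. Within the class, over 493 counted steps, shifts run from +0.4 kcal/mol to +1.5 kcal/mol in eight cases of ten, with a median of +0.8 kcal/mol; this step, one of those counted, lies inside that span. For a further step in this class, add 0.8 kcal/mol to its reaction energy at M06-2X/def2-TZVP to estimate the one at ωB97M-V/def2-TZVP, with a margin of 0.7 kcal/mol (how far that span reaches from its median); that margin is on the change of level alone. This step by the rule: 17.2 kcal/mol plus 0.8 kcal/mol comes to 18.0 kcal/mol, where ωB97M-V/def2-TZVP gives 17.8 kcal/mol, 0.2 kcal/mol away, inside the margin.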